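Read from the structures as drawn, the case is simple to set out. In `CC(=O)[CH:1]=[N+:2]=[N-:4]` the carbon C1 carries one hydrogen and an acetyl group, and it is joined to N2, which bears the formal positive charge; the terminal N4 bears the negative one. In `CO[C:5](C)=[CH2:8]` the carbon C5 holds a methoxy group and a methyl group, while C8 is an unsubstituted methylene end. The product `CO[C@:5]1(C)[N:4]=[N:2][C@H:1](C(C)=O)[CH2:8]1` is a ring of five atoms in which the acetyl-bearing carbon is linked to the methylene carbon and the terminal nitrogen to the carbon that holds the methoxy group.

Two bonds form: C1-C8 forms and N4-C5 forms. C1-N2 drops to a single bond, and C8-C5 drops to a single bond as well. At the saddle point the reacting atoms form a ring of five atoms, and the calculation has the acetyl carbonyl group s-trans to the C1-N2 bond. The saddle point and the minima on both sides were optimised at B3LYP-D3(BJ)/def2-SVP in the gas phase; every other level enters as a single point on those structures.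

What remains open cannot be read from a drawing. How high is the barrier at the level of the optimisation? What do the two other levels make of the same step? How do the reaction energies come out? A convention is needed before any energy is quoted: what follows is electronic energy at B3LYP-D3(BJ)/def2-SVP in the gas phase wherever nothing else is named, with each barrier counted from the separated molecules.

For the barrier, the barrier in electronic energy above the separated molecules in the gas phase, always with the saddle point and the minima on both sides as optimised at B3LYP-D3(BJ)/def2-SVP, comes to 19.6 kcal/mol at B3LYP-D3(BJ)/def2-SVP, 18.0 kcal/mol at B3LYP-D3(BJ)/6-31G(d) and 24.0 kcal/mol at ωB97X-D/6-311+G(d,p).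

The reaction energies are taken in the same order of levels. The level of the optimisation yields a reaction energy in electronic energy between the separate, relaxed molecules of the two sides at B3LYP-D3(BJ)/def2-SVP in the gas phase that comes to -24.1 kcal/mol. Next comes a reaction energy in electronic energy between the separate, relaxed molecules of the two sides at B3LYP-D3(BJ)/6-31G(d)//B3LYP-D3(BJ)/def2-SVP in the gas phase that comes to -27.6 kcal/mol. The third entry is a reaction energy in electronic energy between the separate, relaxed molecules of the two sides at ωB97X-D/6-311+G(d,p)//B3LYP-D3(BJ)/def2-SVP in the gas phase that comes to -29.7 kcal/mol.

There remain the shifts of the barrier against the level of the optimisation. As computed, going from B3LYP-D3(BJ)/def2-SVP to B3LYP-D3(BJ)/6-31G(d)//B3LYP-D3(BJ)/def2-SVP, in electronic energy in the gas phase, lowers the barrier, counted from the separated molecules, by 1.6 kcal/mol. For the remaining level, going from B3LYP-D3(BJ)/def2-SVP to ωB97X-D/6-311+G(d,p)//B3LYP-D3(BJ)/def2-SVP, in electronic energy in the gas phase, raises the barrier, counted from the separated molecules, by 4.5 kcal/mol.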